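The case begins with the drawn structures: `COc1cc([C@H](c2c(O)cc(O)c3c(=O)cc(-c4ccccc4)oc23)[CH:8]=[CH2:6])ccc1O.C1CCC([C:9]#[N+:1][O-:2])CC1>>COc1cc([C@H](c2c(O)cc(O)c3c(=O)cc(-c4ccccc4)oc23)[C@H:8]2[CH2:6][C:9](C3CCCCC3)=[N:1][O:2]2)ccc1O`. The reaction is a cycloaddition of a nitrile oxide to a terminal alkene. On the left stands the substrate, whose vinyl group joins C8 to the terminal carbon C6. C8 is bonded to a stereogenic carbon that also bears two ring systems: a phenol ring with a methoxy group, and a fused bicyclic system with two hydroxyl groups and a phenyl substituent. In the cyclohexyl nitrile oxide, C9 bears the cyclohexyl ring and is triple-bonded to N1, and N1 is bonded to O2. N1 carries a formal positive charge and O2 a formal negative one. In the product, C6-C9 and C8-O2 are new bonds. C6-C8 falls to a single bond, and C9-N1 is drawn as a double bond. The product holds a new five-membered ring, which bears the cyclohexyl group.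

A forecast was made from these drawings. The forecaster saw the structures, the changing bonds, the method and the questions, but no number. The forecaster reasoned that the alkene was unconjugated and that it would behave like a monosubstituted alkyl alkene. The forecaster expected only a slight inductive pull from the two aryl groups. The forecaster thought the rings near C8 should hinder the approach of O2 a little. The forecaster assumed that simple alkene additions of this kind would set the scale of the barrier. The forecaster reasoned that weak contacts of the large substrate with the cyclohexyl group and the phenol hydroxyl groups would lower the barrier slightly, and it expected this gain to offset the cost at C8. The forecaster expected C6-C9, at the terminal carbon, to be the shorter forming bond at the transition state. The forecaster expected a longer separation for C8-O2 because it thought the hindrance at C8 would hold that bond back.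

The calculation can now be set beside this reasoning. Both energies and geometries are those of OrbMol v2 (a neural network potential). The potential imitates ωB97M-V/def2-TZVPD. A small network trained on related steps at the potential's target DFT level corrected geometries and energies alike. Throughout, gas-phase electronic energy is meant, counted from the separated molecules. For the step as a whole, the calculation places a -60.1 kcal/mol reaction energy between the separate, relaxed molecules of both sides. The height of the saddle point is the next question, and the computed answer is a barrier of 3.0 kcal/mol. The blind forecast of 10.5 kcal/mol for the barrier ended up 7.5 kcal/mol too high. One starting conformer underlies the barrier.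

The geometry of the saddle point remains to be examined. Bond orders (Wiberg) and charges are those of GFN2-xTB. Among the bonds present in the reactants, the saddle point shows C6-C8 with a bond order of 1.69 in the transition state, C9-N1 with a bond order of 2.13 and N1-O2 with a bond order of 1.30. The two forming bonds appear as C6-C9 with a bond order of 0.27 and C8-O2 with a bond order of 0.17. The new ring of the product provides the reference, with C6-C9 measuring 1.51 Å at the path's end and a C8-O2 distance of 1.45 Å at the product end of the path. At the terminal carbon, the computed saddle point has C6-C9 of length 2.16 Å in the transition structure. The guess of 2.24 Å for C6-C9 proved 0.08 Å too long. At the internal carbon, the same structure has C8-O2 of length 2.32 Å at the saddle. The forecast of 2.39 Å for C8-O2 lay 0.07 Å too long. The drawing leaves out a hydrogen bond from a hydroxyl hydrogen to O2, present at all three points.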